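How far along its path does the saddle point of the step `CC(=O)[CH:6]=[N+:3]=[N-:5].C[CH:9]=[S:8]>>CC(=O)[C@H:6]1[N:3]=[N:5][C@H:9](C)[S:8]1` lie, and where does that place the step among the others of its class?

Two bonds have to be made, C6-S8 and N5-C9. C6-N3 drops to a single bond, and S8-C9 drops to a single bond. N3-N5 is drawn as a double bond on both sides of the arrow, while the formal positive charge on N3 and the formal negative charge on N5 are gone from the product.

The two reactants are `CC(=O)C=[N+]=[N-]` and `CC=S`, and the product is `CC(=O)[C@H]1N=N[C@H](C)S1`. As drawn, from left to right, this step is a 1,3-dipolar cycloaddition of a diazo compound to a thiocarbonyl group.

In the diazo compound, the atoms C6, N3 and N5 form a chain, with C6 at the carbon end and N5 as the terminal nitrogen. C6 carries one hydrogen and an acetyl group, so a carbonyl group stands directly next to this reacting carbon. In the thiocarbonyl compound, C9 carries one hydrogen and a methyl group, and S8 is a terminal sulfur bonded to C9 alone. Each new bond joins an end of one molecule to an end of the other: the diazo carbon C6 bonds to the sulfur S8, and the terminal nitrogen N5 bonds to the thiocarbonyl carbon C9.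

The product holds C6, N3, N5, C9 and S8 in one five-membered ring, with the sulfur between the two carbons and the two nitrogens side by side. In that ring C6 keeps the acetyl group and its hydrogen, and C9 keeps the methyl group and its hydrogen. C6 and C9 each end with four single bonds, and both are drawn as stereocentres.

At the saddle point the reacting atoms form a ring of five atoms, with the acetyl carbonyl group s-cis to the reacting C6-N3 double bond. How far the two forming bonds have come at that point is the question for the calculation.

A bond's progress is the share made of its change in Wiberg bond order from end to end of the path; the energies, electronic, in the gas phase, at B3LYP-D3(BJ)/def2-SVP, count from the complex of the two partners. 13.0 kcal/mol up to the saddle point, -14.6 kcal/mol from end to end of the path. At the saddle point C6-S8 measures 2.46 Å (bond order 0.34) and N5-C9 measures 2.12 Å (bond order 0.38). The 49 steps of its class, computed alike, have a median of 31% for how far the two forming bonds have come at the saddle point, and eight of ten lie between 27% and 37%; here it is 37% on the mean: this step lies at the upper edge of that span, within a point of its end. These steps split at their median reaction energy, -23.1 kcal/mol: the more downhill half has its saddle points at a median of 28%, the other half at 36%: in this class the bonds have come less far at the saddle points of the more downhill steps; this step is of the less downhill half. Beside two other classes computed alike, from the most downhill on, each with its median reaction energy and the median of how far the bonds have come at its saddle points: a 1,3-dipolar cycloaddition of a nitrile oxide to a thiocarbonyl group, 64 steps: -35.4 kcal/mol, 23%; this step's class, 49 steps: -23.1 kcal/mol, 31%; a retro-hetero-Diels-Alder loss of sulfur dioxide from a sultine to a diene, 85 steps: +7.3 kcal/mol, 55%. Eight of ten or more of the steps of this step's class keep within 6 points of its median; allow for as much on a next step of the class; less far the more downhill that next step is. This step's reaction energy is better taken from ωB97M-V/def2-TZVP, which on the same geometries gives -22.6 kcal/mol. At ωB97M-V/def2-TZVP the median reaction energy for this step's class would be about -31 kcal/mol in place of -23.1 kcal/mol. At ωB97M-V/def2-TZVP the median reaction energy for the 1,3-dipolar cycloaddition of a nitrile oxide to a thiocarbonyl group would be about -45 kcal/mol in place of -35.4 kcal/mol.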